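Study notes. Groups on the reacting atoms first, read off `C[C:5](=[O:7])/[CH:6]=[CH:1]/Cl.C[C:2](C)=[CH:3]c1ccco1>>C[C:5]1=[CH:6][C@H:1](Cl)[C@@H:3](c2ccco2)[C:2](C)(C)[O:7]1`. O7 is the ketone oxygen on C5, and C5 also carries a methyl group. C6 links C5 to C1, and C1 carries the chlorine. On the other molecule, C2 carries two methyl groups, while C3 carries a furan ring and one hydrogen.

C1-C3 and O7-C2 form, and a six-membered ring closes. C1-C6, C5-O7 and C3-C2 drop to single bonds, and C6-C5 gains double-bond character. As drawn, from left to right, this step is a hetero-Diels-Alder reaction of a heterodiene with an alkene.

From the structures one would expect the enone to be the electron-poor partner, with the chlorine on C1 lowering its acceptor orbital further. The alkene should be the electron-rich one, with the furan ring on C3 and the two methyl groups on C2. The forecaster pictured C1-C3 forming first, with cationic character building at C2 and O7 closing onto C2 later. It expected a climb below that of unactivated partners, but the lost conjugation of both molecules should still cost something. The forecaster judged the step clearly downhill, since two pi bonds would be traded for two sigma bonds. It expected the gain to shrink through the quaternary C2 next to the substituted C3 and through the conjugation lost in both partners.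

Here the level is ωB97M-V/def2-TZVP//B3LYP-D3(BJ)/def2-SVP in the gas phase, energies are told in electronic energy and a barrier is measured from the separated molecules, save where something else is named. The path computed for this step runs through the exo saddle point. The climb comes out as a barrier of 23.3 kcal/mol in electronic energy above the separated molecules at ωB97M-V/def2-TZVP//B3LYP-D3(BJ)/def2-SVP in the gas phase. The blind forecast of 15.0 kcal/mol for the barrier in electronic energy above the separated molecules at ωB97M-V/def2-TZVP//B3LYP-D3(BJ)/def2-SVP in the gas phase turned out 8.3 kcal/mol too low.

Now the kinds of energy, one at a time, for this same saddle point. The ladder starts with a barrier of 24.6 kcal/mol in electronic energy with zero-point energy above the separated molecules at ωB97M-V/def2-TZVP//B3LYP-D3(BJ)/def2-SVP in the gas phase. Then comes a barrier of 23.8 kcal/mol in enthalpy above the separated molecules at ωB97M-V/def2-TZVP//B3LYP-D3(BJ)/def2-SVP in the gas phase. The next rung holds a barrier of 38.9 kcal/mol in free energy (harmonic, 1 atm) above the separated molecules at ωB97M-V/def2-TZVP//B3LYP-D3(BJ)/def2-SVP in the gas phase.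

The treatment after Grimme places each vibration's entropy between that of a harmonic oscillator and that of a free rotor, the softer the vibration the closer to the rotor, and it keeps zero-point energy and enthalpy harmonic. That treatment gives a barrier of 39.6 kcal/mol in free energy (low modes after Grimme, 1 atm) above the separated molecules at ωB97M-V/def2-TZVP//B3LYP-D3(BJ)/def2-SVP in the gas phase. The standard state is the remaining switch, and the harmonic ladder then reaches a barrier of 37.0 kcal/mol in free energy (harmonic, 1 M) above the separated molecules at ωB97M-V/def2-TZVP//B3LYP-D3(BJ)/def2-SVP in the gas phase. The Grimme ladder reaches a barrier of 37.7 kcal/mol in free energy (low modes after Grimme, 1 M) above the separated molecules at ωB97M-V/def2-TZVP//B3LYP-D3(BJ)/def2-SVP in the gas phase.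

Next, the level of theory. One set of structures, the saddle point and the minima on both sides as optimised at B3LYP-D3(BJ)/def2-SVP, gives a barrier in electronic energy above the separated molecules in the gas phase of 17.7 kcal/mol at B3LYP-D3(BJ)/def2-SVP, 30.0 kcal/mol at B3LYP/6-31G(d), 21.3 kcal/mol at M06-2X/6-311+G(d,p), 24.2 kcal/mol at M06-2X/def2-TZVP and 23.3 kcal/mol at ωB97M-V/def2-TZVP. Set against the geometries' own level, going from B3LYP-D3(BJ)/def2-SVP to B3LYP/6-31G(d)//B3LYP-D3(BJ)/def2-SVP, in electronic energy in the gas phase, raises the barrier, counted from the separated molecules, by 12.3 kcal/mol. Likewise, going from B3LYP-D3(BJ)/def2-SVP to M06-2X/6-311+G(d,p)//B3LYP-D3(BJ)/def2-SVP, in electronic energy in the gas phase, raises the barrier, counted from the separated molecules, by 3.6 kcal/mol. Finally, going from B3LYP-D3(BJ)/def2-SVP to M06-2X/def2-TZVP//B3LYP-D3(BJ)/def2-SVP, in electronic energy in the gas phase, raises the barrier, counted from the separated molecules, by 6.5 kcal/mol.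

Where does the step lead? The path closes with a reaction energy that comes to -24.2 kcal/mol in electronic energy between the minima at the two ends of the path at ωB97M-V/def2-TZVP//B3LYP-D3(BJ)/def2-SVP in the gas phase. The geometries' own level has a reaction energy that comes to -18.3 kcal/mol in electronic energy between the minima at the two ends of the path at B3LYP-D3(BJ)/def2-SVP in the gas phase. The two sides stand apart at a reaction energy that comes to -32.5 kcal/mol in electronic energy between the separate, relaxed molecules of the two sides at ωB97M-V/def2-TZVP//B3LYP-D3(BJ)/def2-SVP in the gas phase. The blind forecast of -24.0 kcal/mol for the reaction energy in electronic energy between the separate, relaxed molecules of the two sides at ωB97M-V/def2-TZVP//B3LYP-D3(BJ)/def2-SVP in the gas phase turned out 8.5 kcal/mol too high.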